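`C[C:3](=[S:2])[O:1][c:8]1ccc(-c2ccc(Br)cc2)cc1>>C[C:3]([S:2][c:8]1ccc(-c2ccc(Br)cc2)cc1)=[O:1]`

`C[C:3](=[S:2])[O:1][c:8]1ccc(C2CC2)cc1>>C[C:3]([S:2][c:8]1ccc(C2CC2)cc1)=[O:1]`

Each of the two reactions drawn here, read from left to right, is a 1,3 shift of an aryl group from oxygen to sulfur in O-aryl thiono compounds.

The reacting core is the same in both reactions. In each reactant, C3 carries a methyl group, a double bond to S2 and a single bond to O1, and O1 links C3 to C8, a carbon of a benzene ring. In both the 4-bromophenyl member and the cyclopropyl member, C8-S2 forms and C8-O1 breaks. O1-C3 rises to a double bond, and C3-S2 drops to a single bond. The four atoms O1, S2, C3 and C8 are the labelled atoms of each reaction, and the methyl group on C3 stays attached throughout.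

The one group that is changed stands on the ring carbon opposite C8. In the 4-bromophenyl member, that carbon bears a second benzene ring, joined by a single bond and carrying bromine at its own position opposite the junction. In the cyclopropyl member, the same carbon bears a three-membered carbon ring, joined through one of its ring atoms. This position is three ring bonds away from C8: the group sits on no atom that gains or loses a bond, and on no atom next to one. Each product is a thioester in which C3 carries the methyl group, a double bond to O1 and a single bond to S2, and S2 is attached to C8 of the same substituted ring.

No structure is optimised anew for the other kind of energy: geometries and harmonic frequencies are those of B3LYP-D3(BJ)/def2-SVP; which barrier is the lower is said only for gaps over 1.0 kcal/mol; the level and the medium stay the same throughout: B3LYP-D3(BJ)/def2-SVP, in the gas phase; for either member a barrier is the height above the reactant at its lowest located minimum; 298.15 K and 1 atm, ideal gas, are the conditions of the free energies.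

In electronic energy the calculation gives 41.5 kcal/mol for the 4-bromophenyl member and 42.7 kcal/mol for the cyclopropyl member: the two lie 1.2 kcal/mol apart, and the 4-bromophenyl member has the lower barrier.

The 4-bromophenyl member's barrier stands at 40.9 kcal/mol and the cyclopropyl member's at 41.6 kcal/mol in free energy: the two lie 0.7 kcal/mol apart, too close to call.

The change from electronic energy to free energy moves the 4-bromophenyl member's barrier by -0.6 kcal/mol and the cyclopropyl member's by -1.1 kcal/mol; with its sign, as the cyclopropyl member's barrier less the 4-bromophenyl member's, the gap reads +1.2 kcal/mol and then +0.7 kcal/mol: a move of 0.5 kcal/mol.

With 43 pairs of 48 reactions of this class counted, a barrier's move has a median size of 1.2 kcal/mol, a gap's move one of 0.3 kcal/mol, and eight of ten gaps move by no more than 0.5 kcal/mol; counted over the 13 pairs whose gap is called in electronic energy: the same order in free energy in 12, the other order in none, too close to call in 1; this pair is among those counted.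

As for a further pair of this class, the gap in electronic energy stands for the gap in free energy, give or take 0.5 kcal/mol in eight cases of ten; the barriers themselves move at least twice as far: 1.2 kcal/mol in the median against 0.3 kcal/mol; how true the harmonic treatment is lies outside these numbers.

For this pair the gap's move is 0.5 kcal/mol: within the 0.5 kcal/mol that covers eight cases of ten; the order of the two is called in electronic energy and too close to call in free energy.

How often such an estimate holds was counted on some computed cases of the class; for further cases it may hold less often.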